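In `C[C:2]1=[CH:3][CH2:8][CH:9]=[C:10](c2cccc(F)c2)[CH2:5]1>>C[c:2]1[cH:3][cH:8][cH:9][c:10](-c2cccc(F)c2)[cH:5]1.[H][H]`, C5 stands between C2, which carries a methyl group, and C10, which carries a fluorophenyl group with its fluorine meta to the ring junction. The other reacting carbon, C8, stands between C3 and C9, each of which bears one hydrogen and no further group. The step drawn here, read from left to right, is a loss of dihydrogen from a cyclohexa-1,4-diene to an arene. The reactant `C[C:2]1=[CH:3][CH2:8][CH:9]=[C:10](c2cccc(F)c2)[CH2:5]1` is a six-membered ring in which the two methylene carbons, C5 and C8, lie opposite each other, with the double bonds C3-C2 and C10-C9 between them. Of the two hydrogens on each methylene carbon, one leaves: the C5-H5 bond breaks and the C8-H8 bond breaks, and the new bond H8-H5 forms, which gives dihydrogen, `[H][H]`. The ring bonds C3-C2 and C10-C9, drawn double in the reactant, and C8-C3, C8-C9, C2-C5 and C5-C10, drawn single there, become bonds of the arene ring of `Cc1cccc(-c2cccc(F)c2)c1`. As its zero a barrier has the reactant at its lowest located minimum; every barrier here is an electronic energy at B3LYP-D3(BJ)/def2-SVP; the structures are the gas-phase ones throughout, and a solvent model is laid on them in single-point calculations. This step's barrier stands at 46.3 kcal/mol in the gas phase and at 46.2 kcal/mol in a conductor-like polarizable continuum model of toluene: a change of -0.1 kcal/mol. In the class as counted, 117 steps, a median shift of -0.2 kcal/mol is found, and a span of -0.3 kcal/mol to -0.1 kcal/mol for eight of ten; this step is one of the counted; it lies at the upper edge of that span. If a further step of this class is in question, the estimate of the barrier in the conductor-like model of toluene is the value in the gas phase less 0.2 kcal/mol, in most cases within 0.1 kcal/mol, the farthest that the span runs from its median; no error of a continuum model is in that margin, only the spread of the shift. On the present step 46.3 kcal/mol less 0.2 kcal/mol comes out at 46.1 kcal/mol; the calculation in the conductor-like model of toluene gives 46.2 kcal/mol, so that 0.1 kcal/mol lies between the two, inside the margin; with nothing taken off the gap would be the same, 0.1 kcal/mol.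

How often such an estimate holds was counted on some computed cases of the class; for further cases it may hold less often.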